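Question: in the step `[H]/[N:2]=[C:3](\O)[CH2:5][CH:8]=O>>O=[CH:8][NH:2][C:3](O)=[CH2:5]`, which bonds change between the labelled atoms, and what barrier does the step have? In the reactant `[H]/[N:2]=[C:3](\O)[CH2:5][CH:8]=O`, N2 bears one hydrogen and is doubly bonded to C3, and C3 carries a hydroxyl group. C5 is a methylene carbon that links C3 to C8, and C8 is an aldehyde carbon with one hydrogen and a doubly bonded oxygen. The steps of its class are taken from two public data sets and computed anew: those in which the same pattern of bonds between the same elements forms, breaks and changes in order.

The reactant is an open chain that runs N2, C3, C5, C8, and as drawn it has no bond between the two ends of that chain. The step starts from one molecule and gives one molecule with the same atoms, and the product is an open chain as well. At C8 one neighbour is exchanged for another: C5-C8 breaks and C8-N2 forms. The aldehyde carbon keeps its hydrogen and its doubly bonded oxygen, and this unit passes as a whole from C5 to N2. Along the rest of the chain, C5-C3 rises to a double bond and C3-N2 drops to a single bond. At the saddle point the reacting atoms N2, C3, C5 and C8 form a ring of four atoms. No hydrogen changes its atom in this step: the hydrogen on N2, the two hydrogens on C5 and the hydroxyl group on C3 all remain in place. The product `[CH2:5]=[C:3](O)[NH:2][CH:8]=O` has a formyl group on N2, and C3, still bearing its hydroxyl group, now has a double bond to C5, a methylene end.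

Gas phase, electronic energies, barriers from the minimum at the reactant end of the path; the geometries come from B3LYP-D3(BJ)/def2-SVP. From M06-2X/def2-TZVP to ωB97M-V/def2-TZVP this step's barrier goes from 41.8 kcal/mol to 41.9 kcal/mol: by +0.1 kcal/mol. The class's own record, 282 steps computed alike: a median move of -0.1 kcal/mol, eight of ten from -0.8 kcal/mol to +1.0 kcal/mol: this step lies inside that span. The class's median move, -0.1 kcal/mol, is small: what counts on a next step of this class computed alike is the allowance: the barrier at M06-2X/def2-TZVP with the median added came within 1.1 kcal/mol of the barrier at ωB97M-V/def2-TZVP in eight of ten or more of these steps. For this step too the sum came within the allowance: 41.7 kcal/mol, 0.2 kcal/mol from its barrier at ωB97M-V/def2-TZVP; taken as it is, the barrier at M06-2X/def2-TZVP misses that at ωB97M-V/def2-TZVP by 0.1 kcal/mol; this step is one of the 282 steps counted.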